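The phenyl member: `C[C:5](=O)[O:7]/[CH:2]=[N:3]/c1ccccc1>>C[C:5](=O)[N:3](c1ccccc1)[CH:2]=[O:7]`

The 4-(trifluoromethyl)phenyl member: `C[C:5](=O)[O:7]/[CH:2]=[N:3]/c1ccc(C(F)(F)F)cc1>>C[C:5](=O)[N:3](c1ccc(C(F)(F)F)cc1)[CH:2]=[O:7]`

The two reactions shown share their class: either one, taken from left to right as drawn, is a Mumm rearrangement.

One group is different, and that's all: where the phenyl member has a hydrogen at the para carbon of the ring on N3, the 4-(trifluoromethyl)phenyl member has a trifluoromethyl group.

Left-hand side, same for both members: a single molecule with an acetyl group, whose carbonyl carbon is C5. C5 is bonded to O7, O7 to C2, and C2 is double-bonded to N3, which also holds the ring.

Right-hand side: again a single molecule, this time with N3 bonded to three carbons: C5 of the acetyl group, C2, and the ring carbon. C2 is now a formyl carbon, with O7 as its carbonyl oxygen.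

Bond changes, told once for both members: the N3-C5 bond forms and the O7-C5 bond breaks. C2-O7 rises to a double bond, and C2-N3 drops to a single bond.

Position of the changed group: on the left-hand side the ring hangs on N3, an atom whose bonds change, and the group stands on the para carbon of that ring. It is neither on a reacting atom nor next to one, but further off, with the ring between it and N3. On the right-hand side it stands in that same place relative to N3.

The four reaction energies are electronic energies, computed at B3LYP-D3(BJ)/def2-SVP; which member has the lower, that is the more negative, reaction energy is said only for differences above 1.0 kcal/mol; structures are not part of the comparison: reactants and products are the gas-phase ones in both media; for both members the reaction energy is taken between the reactant and the product, each at its lowest located minimum, right-hand side less left-hand side.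

The reaction energies in the gas phase are -17.5 kcal/mol (the phenyl member) and -12.4 kcal/mol (the 4-(trifluoromethyl)phenyl member); the difference comes to 5.1 kcal/mol, and the lower value belongs to the phenyl member.

The phenyl member's reaction energy in a conductor-like polarizable continuum model of acetonitrile amounts to -19.4 kcal/mol, the 4-(trifluoromethyl)phenyl member's to -14.2 kcal/mol; the difference comes to 5.2 kcal/mol, and the lower value belongs to the phenyl member.

On paper, the 4-(trifluoromethyl)phenyl member's reaction forwards and the phenyl member's backwards add up to an exchange, whose energy is the 4-(trifluoromethyl)phenyl member's reaction energy less the phenyl member's.

As the medium changes, the phenyl member's reaction energy shifts by -1.9 kcal/mol, the 4-(trifluoromethyl)phenyl member's by -1.8 kcal/mol; with its sign, the difference is +5.1 kcal/mol before and +5.2 kcal/mol after the change, 0.1 kcal/mol apart.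

The count for this class covers 136 pairs built from 109 reactions: this change of medium shifts a reaction energy by 0.9 kcal/mol and the difference within a pair by 0.7 kcal/mol, median sizes; in eight pairs out of ten the difference changes by at most 1.2 kcal/mol; a lower member is named in the gas phase in 96 pairs; in the conductor-like model of acetonitrile that member stays lower in 92, gives way in none, and the call is too close in 4; this pair was itself counted.

Looking ahead to the next pair of this class, the difference in the gas phase is kept as the estimate in the conductor-like model of acetonitrile, with 1.2 kcal/mol either way covering eight cases out of ten; in 92 of the 96 ranked pairs the lower member stays the same; one reaction energy alone shifts by 0.9 kcal/mol in the median, more than the 0.7 kcal/mol of a difference but short of double; what is measured is the change of medium, not the error of the continuum model.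

The rule, applied to this pair, misses by 0.1 kcal/mol, within the 1.2 kcal/mol allowed; in the gas phase as in the conductor-like model of acetonitrile, the lower reaction energy belongs to the phenyl member.

How often such an estimate holds was counted on some computed cases of the class; for further cases it may hold less often.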